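Let us look at what sits on and beside the reacting atoms in `O=c1o[cH:1][cH:8][cH:7][c:9]1Cl.c1coc([C:6]#[CH:5])n1>>O=C1O[C@H:1]2[CH:8]=[CH:7][C@:9]1(Cl)[CH:5]=[C:6]2c1ncco1`. In the six-membered ring on the left, C1 carries a hydrogen and stands next to the ring oxygen. C9 carries the chlorine and stands next to the carbonyl carbon, and C7 and C8 link these two atoms. On the alkyne, C5 is the bare terminal carbon, and C6 carries the oxazole ring at the ring carbon between its oxygen and its nitrogen. Two bonds form, C9-C5 and C1-C6.

As drawn, from left to right, this step is a Diels-Alder reaction of a 2-pyrone with an alkyne.

What would we have guessed from the drawing alone? The forecaster reasoned that both new bonds would form in a single event. It expected one transition state and one continuous stage down to the adduct, with no zwitterion on the way. The forecaster mistook C1 for the electron-rich end of the diene and C9 for the electron-poor end, whereas the ring oxygen and the carbonyl group polarize the diene the other way round. It thought that the oxazole ring could take up charge on C6 and that the bare C5 should be the easiest carbon to reach. The forecaster concluded that C9-C5 would run ahead of C1-C6 along the path. It reasoned that the alkyne would be a sluggish partner and that the pyrone ring would have to pay for its lost delocalization. The forecaster expected both new bonds to be still long at the saddle and the transition state to be central.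

Now we walk along the path. For this walk, what follows is electronic energy at B3LYP-D3(BJ)/def2-SVP in the gas phase wherever nothing else is named, with each barrier counted from the complex of the two partners. Bond orders are Wiberg bond orders in the IAO basis. Our eyes stay on C9-C5 and C1-C6. 2% into the stretch of the path in which the bonds change, the electronic energy at B3LYP-D3(BJ)/def2-SVP in the gas phase stands at 11.8 kcal/mol above the complex of the two partners; C9-C5 is 2.61 Å long (bond order 0.06), C1-C6 is 2.61 Å long (0.06).

Where does the transition state lie? The transition state lies at 41% of the stretch of the path in which the bonds change. The blind forecast that the transition state would be central does not hold: the two forming bonds have made 33% of their change in bond order at the transition state, on average: by that measure (under 40% early, over 60% late) it is early; where it lies on the way, in per cent of the stretch, is another measure.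

How high is this saddle? The calculation gives a barrier of 23.5 kcal/mol in electronic energy above the complex of the two partners at ωB97M-V/def2-TZVP//B3LYP-D3(BJ)/def2-SVP in the gas phase. Beside it we write a barrier of 21.4 kcal/mol in electronic energy above the complex of the two partners at B3LYP-D3(BJ)/def2-SVP in the gas phase. The blind forecast of 23.0 kcal/mol for the barrier in electronic energy above the complex of the two partners at B3LYP-D3(BJ)/def2-SVP in the gas phase lies 1.6 kcal/mol over the calculated value and counts as a hit.

And do C9-C5 and C1-C6 change together or one after the other? The blind forecast that C9-C5 would change before C1-C6 along the path has the numbers leaning against it: past the saddle they put C1-C6 ahead, though not by enough on every measure for a firm call. C1-C6 and C9-C5 are about equally far along at the transition state.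

We return to C9-C5 and C1-C6 on the far side of the saddle. 73% into the stretch of the path in which the bonds change, the electronic energy at B3LYP-D3(BJ)/def2-SVP in the gas phase stands at 3.3 kcal/mol above the complex of the two partners; C9-C5 is 1.95 Å long (bond order 0.72), C1-C6 is 1.81 Å long (0.78). At 73% of that stretch the path is not yet at its end: the energy there lies 37.2 kcal/mol above the minimum at the product end of the path. We write down a reaction energy in electronic energy between the minima at the two ends of the path at B3LYP-D3(BJ)/def2-SVP in the gas phase that comes to -33.9 kcal/mol.

And the shape of the path? The blind forecast that the path would run in one stage holds: the path runs in one stage.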